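How high is the barrier when two aromatic rings turn against each other about the single bond that joins them? The question is put here to two drawings: `Cc1cc(c2n1[n:7][c:4](-[c:1]1[c:5]([CH3:3])cc(OC)c[cH:2]1)[n:6](CC(C)C)c2=O)C(CC)CC`, compound P, and `Brc1cc[cH:15][c:11]([c:9]1[F:8])-[c:10]1[c:16]([CH2:17]OCc2ccccc2)c(C=O)c(O)c(O)[c:14]1[CH3:13]`, compound Q. Along either path every bond stays in place, and the start and the end are drawn alike. Each shows a turn about the bond linking two aromatic rings, through the plane. In compound P the bond C1-C4 joins a benzene ring with a methoxy group to a six-membered ring that holds N6 and N7, carries a carbonyl group and shares an edge with a five-membered ring; an isobutyl group hangs from N6. A neural network potential named OrbMol v2 yielded structures and energies. In compound Q the bond C10-C11 joins two benzene rings: every position on the ring of C10 is occupied, among them an aldehyde group, two hydroxy groups and a benzyloxymethyl group, and the ring of C11 carries bromine on the neighbour of C9. Of the four atoms beside the axis of compound P, C5 bears a methyl group, C2 bears a hydrogen, N6 bears a methylene carbon and N7 is bare. Of the four atoms beside the axis of compound Q, C14 bears a methyl group, C16 bears a methylene carbon, C9 bears a fluorine and C15 bears a hydrogen. The two share a benzene ring that carries a methyl group beside the axis. They part at the partner ring: compound P places ring nitrogens at the axis, compound Q carbons alone, and fluorine appears only in compound Q. Rotation brings these neighbours past one another in pairs. In the flat form of compound P C5 lines up with N7, and C2 with N6. In the flat form of compound Q C14 lines up with C15, and C16 with C9. The twist about C1-C4 of compound P reads 13° at the top, against about 75° at the outset and about 70° at the finish. On the edge where C5 of compound P faces N7, the closest contact at the top is H3···N7 at 2.44 Å. Counting starts at the starting form, in gas-phase electronic energy. This motion carries a barrier of 15.3 kcal/mol for compound P. Each barrier comes from one starting conformer only. The end of compound P lies at 0.1 kcal/mol against the start, which counts as level. Compound Q goes through the same kind of motion, its ring of C10 turning against its ring of C11. The twist of one ring against the other of compound Q moves from about 75° through 10° at the top to about 85°. At the top the torsion C14-C10-C11-C9 of compound Q comes to -176°. Where C14 of compound Q passes C15, H13···H15 closes to 1.98 Å at the top. At the top, where C16 of compound Q meets C9, H17···F8 is down to 2.08 Å. At the top C10-C11 of compound Q comes to 1.51 Å; it is 1.49 Å at the outset and 1.49 Å at the finish. The angle C14-C10-C11 of compound Q is 118° at all three points. The same computation gives a 30.3 kcal/mol barrier for compound Q and a barrier of 29.1 kcal/mol for the way back of compound Q. Counted from the start, the final form of compound Q is 1.2 kcal/mol higher. From compound P to compound Q the barrier goes up by 15.0 kcal/mol. The two drawings also part away from the axis: compound P carries a branched alkyl group on its five-membered ring, and compound Q carries bromine, an aldehyde group and two hydroxy groups. These are different molecules, so a gap in barrier need not come from the axis alone. For each molecule the outset, the top and the finish are the points used. The potential mimics ωB97M-V/def2-TZVPD. Both paths rest on that one calculation, taken over the three points of each molecule. Each molecule has a single computed transition state here, and more may exist.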